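`O=[C:8]=[CH:1]Br.C1COC([CH:7]=[O:2])O1>>O=[C:8]1[C@H:1](Br)[C@H:7](C2OCCO2)[O:2]1`

`O=[C:8]=[CH:1]Br.FC(F)[CH:7]=[O:2]>>O=[C:8]1[C@H:1](Br)[C@H:7](C(F)F)[O:2]1`

Read from left to right, both reactions drawn here are of one class: each is a [2+2] cycloaddition of a ketene with a carbonyl compound to a beta-lactone.

The ketene stays the same in both reactions: C8 is the central carbon, double-bonded to its oxygen and to C1, and C1 carries a bromine and a hydrogen. The aldehyde end stays the same as well, a carbonyl with C7 double-bonded to O2 and one hydrogen on C7. In both the 1,3-dioxolan-2-yl member and the difluoromethyl member, two bonds form: C1-C7 joins the bromine-bearing carbon of the ketene to the aldehyde carbon, and C8-O2 joins the central carbon of the ketene to the aldehyde oxygen. C1-C8 drops to a single bond, and C7-O2 drops to a single bond. The one change is the group on C7, an atom that takes on a new bond in the reaction. In the 1,3-dioxolan-2-yl member that group is a five-membered ring of three carbons and two oxygens, attached through the carbon that lies between the two oxygens. In the difluoromethyl member it is a single carbon bearing two fluorines and a hydrogen. Each product has a four-membered lactone ring made of one oxygen and three carbons. The ring carbonyl is C8, the bromine stays on C1, and the changed group stays on C7.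

No lower barrier is named where the two lie within 1.0 kcal/mol; either member's barrier starts from the separated molecules; the barriers are told in electronic energy, in the gas phase; both levels are asked on one set of geometries, optimised at B3LYP-D3(BJ)/def2-SVP.

At B3LYP-D3(BJ)/def2-SVP, the 1,3-dioxolan-2-yl member has a barrier of 11.6 kcal/mol and the difluoromethyl member one of 14.5 kcal/mol, a gap of 2.9 kcal/mol with the 1,3-dioxolan-2-yl member as the lower.

The 1,3-dioxolan-2-yl member's barrier stands at 16.6 kcal/mol and the difluoromethyl member's at 18.5 kcal/mol at ωB97M-V/def2-TZVP; the 1,3-dioxolan-2-yl member's is the lower by 1.9 kcal/mol.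

Between B3LYP-D3(BJ)/def2-SVP and ωB97M-V/def2-TZVP the two barriers move by +5.0 kcal/mol (the 1,3-dioxolan-2-yl member) and +4.0 kcal/mol (the difluoromethyl member): the gap (the difluoromethyl member's barrier less the 1,3-dioxolan-2-yl member's) goes from +2.9 kcal/mol to +1.9 kcal/mol and so moves by 1.0 kcal/mol.

Over 461 counted pairs, made of 357 reactions of this class, by size, the median move is 4.7 kcal/mol for a barrier and 0.7 kcal/mol for a gap, and eight gaps of ten move by 1.5 kcal/mol or less; the order that is called at B3LYP-D3(BJ)/def2-SVP, in 338 pairs, stands at ωB97M-V/def2-TZVP in 306, is turned round in 4 and is too close to call in 28; the count holds this pair too.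

Turning to a further pair of the class, the estimate of the gap at ωB97M-V/def2-TZVP is the gap at B3LYP-D3(BJ)/def2-SVP, to within 1.5 kcal/mol in eight cases of ten; a barrier by itself moves by 4.7 kcal/mol in the median, at least twice as far as a gap (0.7 kcal/mol); none of these numbers says how accurate either level is.

This pair's own move of the gap, 1.0 kcal/mol, lies within the 1.5 kcal/mol of eight in ten; the order of the two holds, with the 1,3-dioxolan-2-yl member the lower at B3LYP-D3(BJ)/def2-SVP as at ωB97M-V/def2-TZVP.

How often such an estimate holds was counted on some computed cases of the class; for further cases it may hold less often.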